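On seeing `C=[C:8](O)[CH2:2][C@:9](C)(N)[OH:4]`, the forecaster thought of a four-centre fragmentation in which the hydroxyl oxygen is handed from one carbon to another. The drawn structures give the frame. In the reactant O4 is bonded to C9, which also bears a methyl group and an amino group, and C2 is the methylene carbon that joins C9 to C8. C8 bears a hydroxyl group and a terminal methylene group. The products are `[CH2:2]=[C:9](C)N` and `C=[C:8](O)[OH:4]`. Between the two drawings C8-O4 forms, C2-C8 breaks and C9-O4 breaks, while C9-C2 rises to a double bond. The four reacting atoms make a ring of four at the transition state.

The forecaster reasoned that the amino group would take up the positive charge developing on C9 as the oxygen departs. It reasoned that this help should make the cleavage of C9-O4 easy, so that this bond should be clearly stretched at the saddle point. The forecaster argued that O4 would have to attach to a carbon made electron-rich by its hydroxyl and methylene groups (a mistake, since the enol's hydroxyl group enriches the terminal methylene carbon rather than C8), and it expected this supposed poor match to keep the new bond long. The forecaster thought that the four-membered arrangement would give poor orbital overlap, and it expected the barrier to lie above those of six-centre fragmentations but below a simple homolysis. The forecaster judged that bond breaking would be somewhat more advanced than bond forming while the carbon-carbon cleavage would remain incomplete, so it expected a central transition state.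

The geometry comes next: the calculation gives 1.69 Å for C8-O4 and 1.58 Å for C2-C8 and 2.17 Å for C9-O4 at the transition state. For what follows, the charges are IAO charges and the bond orders are of Wiberg's kind, in the IAO basis, at B3LYP-D3(BJ)/def2-SVP on the data set's geometries. At the oxygen's old position the calculation gives a C9-O4 bond order of 0.23 at the transition state, and at its new position a C8-O4 bond order of 0.58. The carbon-carbon bond of the ring is described by a C2-C8 bond order of 0.88, and its neighbour by a C9-C2 bond order of 1.05. On how far each has come: C9-O4 has made 76% of its change in bond order, C8-O4 has made 55% of its change in bond order, and C2-C8 has made 13% of its change in bond order. Across the ring, on average the three forming and breaking bonds stand at 48% of their change in bond order, and the calculation gives a synchronicity of 0.63 at the transition state. The charges on the two atoms of the stretched bond are 0.29 e on C9 at the transition state and -0.66 e on O4.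

The energies need a convention: barriers are counted from the reactant as the data set optimised it on its own; unless something else is named they are given in electronic energy, in the gas phase, at B3LYP-D3/TZVP. Bond orders and charges are ours, at B3LYP-D3(BJ)/def2-SVP on the geometries of the RGD1 data set; the energies are that set's own, at B3LYP-D3/TZVP; the set assigned the saddle point to this reaction with a trained classifier, and it reports no path followed from it at a DFT level. For the forward step the calculation gives a barrier in electronic energy at B3LYP-D3/TZVP in the gas phase (above the reactant as the data set optimised it on its own) that comes to 67.3 kcal/mol. Between the two sides it gives a reaction energy in electronic energy at B3LYP-D3/TZVP in the gas phase (between the molecules of the two sides, each as the data set optimised it on its own) that comes to 25.1 kcal/mol. For the back reaction it gives a reverse barrier in electronic energy at B3LYP-D3/TZVP in the gas phase (above the separate products, each as the data set optimised it on its own) that comes to 42.2 kcal/mol.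

The verdicts can now be set beside these numbers. On the forming bond: the blind forecast of 2.00 Å for C8-O4 at the transition state was 0.31 Å too long. On the bond between oxygen and the amino-bearing carbon: the forecast of 1.90 Å for C9-O4 was 0.27 Å too short. On the position of the saddle point: the blind forecast that the transition state would be central holds: the transition state is central. On the barrier: the blind forecast of 38.0 kcal/mol for the barrier in electronic energy at B3LYP-D3/TZVP in the gas phase (above the reactant as the data set optimised it on its own) was 29.3 kcal/mol too low.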